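The methyl member: `[CH2:7]=[NH+:4][CH2-:3].C[CH:8]=[CH2:6]>>C[C@H:8]1[CH2:3][NH:4][CH2:7][CH2:6]1`. The acetyl(methyl)amino member: `[CH2:7]=[NH+:4][CH2-:3].CC(=O)N(C)[CH:8]=[CH2:6]>>CC(=O)N(C)[C@@H:8]1[CH2:3][NH:4][CH2:7][CH2:6]1`.

The pair shown is made of two reactions of a single class: each time, from left to right as drawn, a 1,3-dipolar cycloaddition of an azomethine ylide to an alkene.

Both reactions start from the same ylide, a three-atom chain with C7 double-bonded to N4 and N4 single-bonded to C3. N4 carries a plus charge and a hydrogen, and C3 carries a minus charge. Its partner on the left-hand side is in each case a terminal alkene: C6 is the bare methylene end, double-bonded to C8. On the right-hand side of each reaction stands one molecule, a saturated five-membered ring with no charges, running C8, C3, N4, C7, C6 and back to C8. The right-hand side has two bonds that the left-hand side lacks: C7-C6 and C3-C8. C7-N4 drops to a single bond, and C6-C8 drops to a single bond. The one thing changed from member to member is the group on C8. In the methyl member that group is a methyl; in the acetyl(methyl)amino member it is a nitrogen carrying a methyl and an acetyl group, bonded to C8 through that nitrogen. Each group sits directly on an atom whose bonds change: on the left on the alkene carbon C8, on the right on C8 as a ring carbon between C3 and C6.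

Lower means more negative or less positive, and a lower member is named only where the two differ by more than 1.0 kcal/mol; the reaction energies compared are electronic ones, for the gas phase; right-hand side less left-hand side, taken between the separate, relaxed molecules of the two sides: that is either member's reaction energy; reactants and products keep the structures optimised at B3LYP-D3(BJ)/def2-SVP, at whichever level their energy is computed.

For the reaction energy at B3LYP-D3(BJ)/def2-SVP the calculation returns -65.7 kcal/mol for the methyl member and -62.1 kcal/mol for the acetyl(methyl)amino member: a difference of 3.6 kcal/mol, and the methyl member lies lower.

At B3LYP-D3(BJ)/def2-TZVP the methyl member shows a reaction energy of -60.2 kcal/mol, the acetyl(methyl)amino member one of -55.9 kcal/mol; the methyl member's reaction energy is the lower of the two, by 4.3 kcal/mol.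

On paper, the acetyl(methyl)amino member's reaction forwards and the methyl member's backwards add up to an exchange, whose energy is the acetyl(methyl)amino member's reaction energy less the methyl member's.

The step from B3LYP-D3(BJ)/def2-SVP to B3LYP-D3(BJ)/def2-TZVP changes the reaction energy of the methyl member by +5.5 kcal/mol and that of the acetyl(methyl)amino member by +6.2 kcal/mol; with its sign, the difference is +3.6 kcal/mol before and +4.3 kcal/mol after the change, 0.7 kcal/mol apart.

Within the class (603 counted pairs from 487 reactions), the median shift of a reaction energy is 6.9 kcal/mol in size, the median change of a difference 0.5 kcal/mol; eight in ten differences change by 1.1 kcal/mol or less; a lower member is named at B3LYP-D3(BJ)/def2-SVP in 488 pairs; at B3LYP-D3(BJ)/def2-TZVP that member stays lower in 441, gives way in none, and the call is too close in 47; this pair was itself counted for the class.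

On a further pair from this class, the difference at B3LYP-D3(BJ)/def2-TZVP can be put equal to the one at B3LYP-D3(BJ)/def2-SVP, a rule that is off by 1.1 kcal/mol or less eight times out of ten; the ranking is kept in 441 of 488 ranked pairs; for a single reaction energy the median shift is 6.9 kcal/mol: at least twice a difference's 0.5 kcal/mol; agreement between the two settings is counted; the accuracy of either level is a separate matter.

The rule, applied to this pair, misses by 0.7 kcal/mol, within the 1.1 kcal/mol allowed; the methyl member stays the lower member, at B3LYP-D3(BJ)/def2-SVP and at B3LYP-D3(BJ)/def2-TZVP.

How often such an estimate holds was counted on some computed cases of the class; for further cases it may hold less often.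

The reaction energies are better taken from ωB97M-V/def2-TZVP, which on the same geometries gives -72.0 kcal/mol for the methyl member and -68.6 kcal/mol for the acetyl(methyl)amino member.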